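`C1CCC([C:3]2=[CH:1][C:4](=[O:2])[C:6](=[O:9])[O:5]2)C1>>C1CCC([C:3]([CH:1]=[C:4]=[O:2])=[O:5])C1.[C-:6]#[O+:9]`

`FC(F)[C:3]1=[CH:1][C:4](=[O:2])[C:6](=[O:9])[O:5]1>>FC(F)[C:3]([CH:1]=[C:4]=[O:2])=[O:5].[C-:6]#[O+:9]`

As drawn, from left to right, either reaction is a loss of carbon monoxide from a furan-2,3-dione to an alpha-oxoketene.

The single difference between the two starting materials is the group on C3: a cyclopentyl ring in the cyclopentyl member, a difluoromethyl group in the difluoromethyl member. Everything else in the two drawings is identical. Each reactant is a five-membered ring of four carbons and one oxygen. Going round it from the oxygen O5, C3 carries the changed group and is double-bonded to C1, which bears a hydrogen. C1 is joined to C4, a carbonyl carbon bearing O2; C4 is joined to C6, another carbonyl carbon bearing O9; and C6 is bonded back to O5. In both members two ring bonds break, O5-C6 and C6-C4, and no new bond forms between separate atoms. O5-C3 rises to a double bond, C1-C3 drops to a single bond, and C4-C1 rises to a double bond. C6-O9 rises to a triple bond. The changed group sits on C3, which keeps all its neighbours; C3 stands next to O5, whose bond to C6 breaks. The products are carbon monoxide, made of C6 and O9, and an open-chain alpha-oxoketene: the group on C3, now a ketone carbon with O5 as its oxygen, then C1, then the ketene unit of C4 and O2.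

Both members' barriers are counted from the reactant at its lowest located minimum; the geometries come from the gas phase for both media; every barrier below is an electronic energy at B3LYP-D3(BJ)/def2-SVP; gaps of 1.0 kcal/mol or less are left uncalled.

In the gas phase, the cyclopentyl member has a barrier of 28.0 kcal/mol and the difluoromethyl member one of 23.9 kcal/mol, a gap of 4.1 kcal/mol with the difluoromethyl member as the lower.

For the cyclopentyl member the barrier in a conductor-like polarizable continuum model of acetonitrile is 31.2 kcal/mol, for the difluoromethyl member it is 26.8 kcal/mol; the difluoromethyl member's is the lower by 4.4 kcal/mol.

Going from the gas phase to the conductor-like model of acetonitrile, the barrier of the cyclopentyl member moves by +3.2 kcal/mol, that of the difluoromethyl member by +2.9 kcal/mol; with its sign, as the difluoromethyl member's barrier less the cyclopentyl member's, the gap reads -4.1 kcal/mol and then -4.4 kcal/mol: a move of 0.3 kcal/mol.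

Taking the counted pairs of the class together, 345 pairs of 238 reactions, by size, the median move is 3.0 kcal/mol for a barrier and 0.4 kcal/mol for a gap, and eight gaps of ten move by 0.9 kcal/mol or less; where the gap is called in the gas phase, in 196 pairs, the order holds in the conductor-like model of acetonitrile in 183, turns in none and is too close to call in 13; this pair is one of those counted.

If a further pair of this class is in question, take the gap in the gas phase as the estimate of the gap in the conductor-like model of acetonitrile, usually to within 0.9 kcal/mol; against a gap's 0.4 kcal/mol, a barrier's own median move is 3.0 kcal/mol: twice as much or more; these numbers leave aside how near the continuum model comes to the truth.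

This pair's gap moves by 0.3 kcal/mol, within the allowance of 0.9 kcal/mol; the pair's order holds: the difluoromethyl member has the lower barrier in the gas phase and in the conductor-like model of acetonitrile.

How often such an estimate holds was counted on some computed cases of the class; for further cases it may hold less often.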